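`O=[N+]([O-])/[CH:5]=[CH:2]\[O:4][CH2:6][CH:1]=[CH2:7]`

Reading the reactant as drawn: the nitro group sits on C5, and C5 is joined by a double bond to C2, which carries O4. Each of these two carbons also has one hydrogen, and across their double bond the nitro group and O4 stand in the Z arrangement. O4 is an ether oxygen. Its other neighbour is C6, a methylene carbon, which connects to C1, and C1 is double-bonded to C7, a terminal methylene. The whole molecule is `O=[N+]([O-])/[CH:5]=[CH:2]\[O:4][CH2:6][CH:1]=[CH2:7]`: a nitro-bearing ethenyl unit and an allyl unit, joined through O4. The nitro group is the one substituent on the chain, and C6, C1 and C7 carry hydrogens alone.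

Now the reaction with its labels: `O=[N+]([O-])/[CH:5]=[CH:2]\[O:4][CH2:6][CH:1]=[CH2:7]>>O=[N+]([O-])[C@@H:5]([CH2:7][CH:1]=[CH2:6])[CH:2]=[O:4]`. The new carbon-carbon bond C5-C7 forms, tying the nitro-bearing carbon to the terminal methylene of the allyl unit, and O4-C6 breaks, which cuts the ether link. Four further bonds change in the same step. C2-O4 rises to a double bond, C6-C1 rises to a double bond, C5-C2 drops to a single bond and C1-C7 drops to a single bond. The atoms C5, C2, O4, C6, C1 and C7 make up the ring of six atoms at the transition state, and that ring is a boat.

The product is `O=[N+]([O-])[C@@H:5]([CH2:7][CH:1]=[CH2:6])[CH:2]=[O:4]`, an aldehyde. O4 is now the carbonyl oxygen on C2, and C2 keeps its hydrogen. C5 is a stereocentre as drawn, and its four neighbours are the nitro group, C2, C7 and one hydrogen. The nitro group has stayed on C5, right next to the aldehyde carbon. The allyl unit now hangs from C5 through C7, and C6, the former ether carbon, is the terminal methylene of the product. Reactant and product are isomers.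

A card of this reaction's class is counted over 53 reactions that we have computed ourselves, each with a path that joins its two ends; each is, as drawn, a Claisen-type [3,3]-sigmatropic rearrangement of an allyl vinyl or allyl aryl ether, sulfide or amine; all of them are computed here along the path that passes through a boat-shaped saddle point, start from a 1-substituted allyl vinyl ether, and vary in the (Z) group on the end carbon of the vinyl part. Energies are electronic energies at ωB97M-V/def2-TZVP//B3LYP-D3(BJ)/def2-SVP in the gas phase; a barrier counts from the minimum at the reactant end of the path. The card's median barrier is 32.7 kcal/mol, and eight of ten of its barriers lie between 32.0 kcal/mol and 36.2 kcal/mol. How far such an estimate carries, the members show: left out in turn and given the median of the others, they are missed by 1.3 kcal/mol on the mean; for 81% of them the estimate lies within two kcal/mol. Left out in its turn, this reaction is given 32.7 kcal/mol. The barrier from the calculation itself is 32.7 kcal/mol. That lies inside the span of the card's middle eight tenths. The estimate came out exactly right, to the tenth; the card's mean error is 1.3 kcal/mol. At the saddle point, for C5-C7 the card's middle eight tenths run from 2.45 Å to 2.57 Å, the card's estimate is 2.51 Å, the calculated length 2.42 Å; for O4-C6 the card's middle eight tenths run from 2.02 Å to 2.11 Å, the card's estimate is 2.08 Å, the calculated length 2.08 Å. As judged by how far its bonds have changed, the saddle point is central.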